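`C[C@@H:6]1[C:4](O)=[C:7](N)[C@H:1]1N`

Let us put the bond changes on the board and see what they leave us with. In step 1 C1-C6 breaks. The molecule we draw is `C[C@@H]1C(O)=C(N)[C@H]1N`, and with labels on the carbons that matter it is `C[C@@H:6]1[C:4](O)=[C:7](N)[C@H:1]1N`. It is a four-membered carbon ring with one double bond inside it. We read the ring label by label. C6 bears a methyl group and a hydrogen, C4 bears the hydroxyl group, C7 bears an amino group, and C1 bears the other amino group and a hydrogen. The double bond of the ring lies between C4 and C7. C1-C6, the bond that breaks, is the ring bond opposite that double bond, between the two saturated ring carbons.

What does that leave behind? The ring is open, and the four ring carbons stand in a chain: C6, C4, C7, C1. The drawing has to place its double bonds anew. C4-C6 rises to a double bond, C4-C7 drops to a single bond, and C7-C1 rises to a double bond. What we get is `C/C=C(O)\C(N)=C/N`, with labels `C/[CH:6]=[C:4](O)\[C:7](N)=[CH:1]/N`. It is a conjugated diene. The methyl group is on C6, the hydroxyl group on C4, and the two amino groups are on C7 and C1.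

How high is the saddle point between these two drawings? A barrier counts from the molecule before its step, optimised on its own; all energies are electronic energies, without zero-point or thermal corrections, at B3LYP-D3/TZVP in the gas phase. The energies are the RGD1 data set's own, at B3LYP-D3/TZVP; the set tied each saddle point to its reaction by a trained classifier and reports no path followed from any of them at a DFT level; bond orders and charges are ours, at B3LYP-D3(BJ)/def2-SVP on its geometries. The data set lists steps 1 and 2 in the opposite direction: there the side told here as the reactant is listed as the product, and the barrier told here is counted from the data set's own energies of the saddle point and of that side. For the ring opening the computed result is a barrier of 35.5 kcal/mol for step 1. The reacting atoms form a ring of four atoms at the saddle point. How far has each of the ring bonds come there? A word on terms: by bond order is meant the Wiberg bond order in the IAO basis, by charge the IAO charge, at B3LYP-D3(BJ)/def2-SVP on the data set's geometries. At that geometry we find C1-C6 measuring 2.32 Å at the saddle point of step 1, and C1-C6 with a bond order of 0.47. The other three ring bonds appear as C4-C6 with a bond order of 1.27, C4-C7 with a bond order of 1.46 and C7-C1 with a bond order of 1.20. Between the two optimised structures we have a reaction energy of -9.1 kcal/mol for step 1.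

We have arrived at the open-chain molecule, and on our board a saddle point stands on either side of it. From the product of step 1 the way back is lower than the way on: 44.6 kcal/mol back over step 1's saddle point, 61.8 kcal/mol on over step 2's.

One note on the labels, since we want to keep using them. Labels run through the whole chain; which of several like atoms carries a label into the next step is our convention and no finding.

In step 2 C7-C6 forms and C4-C7 breaks. We set the two drawings side by side. They differ in where a whole group is attached. That group is C7 with its amino group and, doubly bonded to C7, C1 with its own amino group. In the reactant C7 is bonded to C4, the carbon with the hydroxyl group. In the product C7 is bonded to C6, the neighbouring carbon with the methyl group. C4-C6, the double bond of the reactant, drops to a single bond. The structure this gives is `[H]/[O+]=[C-]/C(C)/C(N)=C\N`, with labels `[H]/[O+]=[C-:4]/[CH:6](C)/[C:7](N)=[CH:1]\N`. In it C6 has four single bonds: to the methyl group, to a hydrogen, to C4 and to C7. C4 is left with two neighbours, C6 and the oxygen. The drawing writes C4 with a formal negative charge. It writes the oxygen, doubly bonded to C4 and bearing a hydrogen, with a formal positive charge.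

The reacting atoms C4, C6 and C7 form a ring of three atoms at the saddle point. For this shift the calculation finds a barrier of 61.8 kcal/mol for step 2. How do the two bonds to C7 look in that three-membered arrangement? The geometry has lengths of 1.62 Å for C4-C7 and 1.88 Å for C7-C6 at the saddle point of step 2. The bond orders come out as C4-C7 with a bond order of 0.74 and C7-C6 with a bond order of 0.47, with C4-C6 with a bond order of 1.32. The two optimised sides give a reaction energy of 48.1 kcal/mol for step 2. Seen from the charged drawing, the computation has a reverse barrier of 13.7 kcal/mol for step 2.

That is the last structure on the board. From the first structure to the last, by the labels: C7-C6 is there at the end and was not at the start; C1-C6 and C4-C7 were there at the start and are not at the end.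

We want to put both steps on one scale, and we owe our colleagues a statement of what that scale is. We have joined these steps, which the data set holds as separate entries: one entry's product is the next entry's reactant, and its energies in the two entries agree within 0.05 kcal/mol. The numbers do not say that a molecule would take this road. Does each saddle point truly belong to the two drawings we have set beside it? Is there some other road out of the diene that we have never drawn? We leave both questions open on the board.

How is a height on the joint scale built? The product of step 1 lies 9.1 kcal/mol below the starting molecule; step 2's barrier is 61.8 kcal/mol; so its saddle point lies 52.7 kcal/mol above the starting molecule. Which point stands at the top of our diagram? The highest point of this chain is the saddle point of step 2, 52.7 kcal/mol above the starting molecule. And where does the last drawing stand? This chain ends 39.0 kcal/mol above the starting molecule. What do the two barriers say, side by side? Step 2 has the largest barrier, 61.8 kcal/mol, which is also the largest rise to any later saddle point: judged by electronic energy, it is the slowest step of this chain.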